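How far does the barrier of this reaction move between two kinds of calculation, and what do I allow for on a next one of its class?

Let us begin with the drawing: an acetyl group sits on one end of a chain of three nitrogens, and a cyanomethyl group sits on one carbon of a double bond: `CC(=O)[N-:5]/[N+:7](C)=[N:3]/C.C/[CH:6]=[CH:4]/CC#N>>CC(=O)[N:5]1[N:7](C)[N:3](C)[C@@H:6](C)[C@@H:4]1CC#N`. The step drawn here, read from left to right, is a 1,3-dipolar cycloaddition of an azimine to an alkene.

Take the azimine, `C/[N:3]=[N+:7](\C)[N-:5]C(C)=O`, along its chain, which runs N5, N7, N3. N5 is the end with the formal negative charge, and it bears the acetyl group. N7, the middle atom, carries the formal positive charge and a methyl group. N3, the other end, bears a methyl group of its own and is joined to N7 by the double bond of the drawing.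

Now the alkene, `C/[CH:6]=[CH:4]/CC#N`. Its double bond joins C6 and C4, and each of these carbons has one hydrogen. C6 bears a methyl group. C4 bears the cyanomethyl group, a methylene end that carries the cyano group.

The two ends of the chain meet the two ends of the alkene: N3 meets C6, and N5 meets C4. Two bonds form, N3-C6 and N5-C4. In the same step N3-N7 drops to a single bond, and C6-C4 drops to a single bond. The transition state of this step has the exo shape.

The product, `CC(=O)[N:5]1[C@@H:4](CC#N)[C@H:6](C)[N:3](C)[N:7]1C`, holds a new five-membered ring of three nitrogens and two carbons, with no formal charge left on any atom. C6 and C4 are now stereocentres, and each of them bears a ring nitrogen in place of its share of the double bond.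

On geometries from B3LYP-D3(BJ)/def2-SVP throughout: electronic energies in the gas phase, with barriers from the separated molecules. This step's barrier is 17.1 kcal/mol at B3LYP/def2-SVP and 5.5 kcal/mol at B3LYP-D3(BJ)/def2-SVP: it moves by -11.6 kcal/mol. The 154 steps of its class computed alike show -10.3 kcal/mol in the median for that change, eight of ten between -11.6 kcal/mol and -8.5 kcal/mol: this step lies at the lower edge of that span. In eight of ten or more of these steps the class's median, added to the barrier at B3LYP/def2-SVP, gave the barrier at B3LYP-D3(BJ)/def2-SVP to within 1.8 kcal/mol: on a next step of the class computed alike allow for that much. Held against this step: the sum, 6.8 kcal/mol, lies 1.3 kcal/mol from the barrier at B3LYP-D3(BJ)/def2-SVP, 5.5 kcal/mol: inside the allowance. On the same geometries the more reliable ωB97M-V/def2-TZVP gives this step a barrier of 13.4 kcal/mol.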